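Which groups sit at the reacting atoms of `CC(C)/[N:7]=[C:8](\C)[N-:9][N+:5]#[C:2]c1ccc(Cl)cc1>>CC(C)[n:7]1[c:8](C)[n:9][n:5][c:2]1-c1ccc(Cl)cc1`?

As drawn, from left to right, this step is a ring closure of an N-imidoyl nitrile imine to a 4H-1,2,4-triazole.

C2 carries a para-chlorophenyl group, and its other partner in the reactant is N5, through a bond drawn triple. N7 carries an isopropyl group and stands in a double bond to C8. C8 bears a methyl group and links N7 to N9.

Where do the formal charges lie? The reactant is drawn with a positive charge on N5 and a negative charge on its neighbour N9. The atoms C2, N5, N9, C8 and N7 form an open chain, with C2 at one end and N7 at the other.

Which bond is new? One bond forms, C2-N7, and it joins the two ends of that chain.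

What becomes of the bonds drawn in the chain? C8-N7 drops to a single bond. N9-C8 rises to a double bond. C2-N5, triple in the reactant, is drawn double in the product.

What is new in the product? It is a neutral molecule with a five-membered ring. N7 now has three neighbours: its isopropyl group, C8 and C2. C2 now bears the para-chlorophenyl group, N5 and N7.

Both barriers start from the reactant at its lowest located minimum; B3LYP-D3(BJ)/def2-SVP, gas phase, is the level of geometries, harmonic frequencies and energies alike; in this class one molecule passes through the saddle point. No vibration is ever at rest; what all of them keep at absolute zero is the zero-point energy, and its change enters the barrier. This step has an electronic barrier of 4.3 kcal/mol; with zero-point energy it stands at 3.9 kcal/mol: a correction of -0.4 kcal/mol. The corrections of 65 counted steps of the class have a median of -0.5 kcal/mol; four fifths lie from -0.6 kcal/mol to -0.4 kcal/mol; the step told here lies at the upper end of that range. With 0.5 kcal/mol taken off, the electronic barrier met the barrier with zero-point energy within 0.1 kcal/mol in at least four of five counted steps; the same serves for a further step of the class. Checked on this step itself: 3.8 kcal/mol from the rule, 3.9 kcal/mol from the calculation, a distance of 0.1 kcal/mol, inside the margin.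

How often such an estimate holds was counted on some computed cases of the class; for further cases it may hold less often.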